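On the left of `C1CC1[N+:3](=[CH2:4])[O-:7].C1C[C:2](=[O:1])C1>>C1C[C:2]2(C1)[O:7][N:3](C1CC1)[CH2:4][O:1]2`, N3 carries a formal positive charge and three groups: the cyclopropyl ring, O7 with its formal negative charge, and the methylene carbon C4, joined to N3 by a double bond. In the second molecule, C2 is the carbonyl carbon of a four-membered carbon ring, so two ring methylene groups flank it and O1 is bound to it by a double bond. As drawn, from left to right, this step is a 1,3-dipolar cycloaddition of a nitrone to a carbonyl group. On the right, C2 carries both O1 and O7 and still belongs to the four-membered ring, while C4 links O1 to N3, and N3 keeps its cyclopropyl ring and its bond to O7. Two bonds form, C4-O1 and O7-C2. C4-N3 drops to a single bond, and O1-C2 drops to a single bond. The formal charges are gone from the product.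

At the saddle point between the two sides, the reacting atoms form a ring of five atoms. That saddle point and the minima on both sides were optimised at B3LYP-D3(BJ)/def2-SVP, and every other level here is a single point on those geometries. What does a change of level do to the barrier of this step, and how high is that barrier at each level? What reaction energy does each level give? Unless something else is named, an energy here is an electronic energy at B3LYP-D3(BJ)/def2-SVP in the gas phase, and a barrier is counted from the separated molecules.

The first change is one of basis set alone: going from B3LYP-D3(BJ)/def2-SVP to B3LYP-D3(BJ)/6-31G(d)//B3LYP-D3(BJ)/def2-SVP, in electronic energy in the gas phase, moves the barrier, counted from the separated molecules, by 0.5 kcal/mol, which counts as about the same. The second change is one of functional and basis set at once: going from B3LYP-D3(BJ)/def2-SVP to M06-2X/6-31G(d)//B3LYP-D3(BJ)/def2-SVP, in electronic energy in the gas phase, lowers the barrier, counted from the separated molecules, by 1.9 kcal/mol. For the barriers themselves, starting from the level of the optimisation, the barrier in electronic energy above the separated molecules in the gas phase, always with the saddle point and the minima on both sides as optimised at B3LYP-D3(BJ)/def2-SVP, comes to 8.8 kcal/mol at B3LYP-D3(BJ)/def2-SVP, 8.3 kcal/mol at B3LYP-D3(BJ)/6-31G(d) and 6.9 kcal/mol at M06-2X/6-31G(d).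

The energy between the two sides remains. The step has a reaction energy of -16.7 kcal/mol in electronic energy between the separate, relaxed molecules of the two sides at B3LYP-D3(BJ)/def2-SVP in the gas phase. Next comes a reaction energy of -18.1 kcal/mol in electronic energy between the separate, relaxed molecules of the two sides at B3LYP-D3(BJ)/6-31G(d)//B3LYP-D3(BJ)/def2-SVP in the gas phase. Last stands a reaction energy of -27.9 kcal/mol in electronic energy between the separate, relaxed molecules of the two sides at M06-2X/6-31G(d)//B3LYP-D3(BJ)/def2-SVP in the gas phase. Outside that comparison, ωB97M-V/def2-TZVP, which benchmarks usually find more accurate, gives this step a reaction energy of -21.5 kcal/mol on the same geometries.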